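`CC(=O)/[CH:3]=[N+:2](/C)[O-:6].C[C:5](CC#N)=[CH2:9]`

An acetyl group sits on C3 of the nitrone, a methyl group sits on N2, and O6 carries the formal negative charge. In the alkene, C5 bears a methyl group and a cyanomethyl group, and C9 is a methylene end. Drawn in full, the step is `CC(=O)/[CH:3]=[N+:2](/C)[O-:6].C[C:5](CC#N)=[CH2:9]>>CC(=O)[C@H:3]1[N:2](C)[O:6][C@@:5](C)(CC#N)[CH2:9]1`. C3-C9 forms and O6-C5 forms, while C3-N2 and C9-C5 each drop to a single bond. The product holds a five-membered ring. The step drawn here, read from left to right, is a 1,3-dipolar cycloaddition of a nitrone to an alkene.

The forecaster reasoned that the acetyl group should lower the frontier orbitals of the dipole and speed attack on this alkene. The forecaster expected the quaternary centre forming at C5 to add to the barrier. The forecaster argued that trading two pi bonds for two sigma bonds should be strongly downhill. It expected the quaternary centre, the lost conjugation of the acetyl group and the weak nitrogen-oxygen ring to temper that gain.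

How high is the saddle point? What follows is electronic energy at ωB97M-V/def2-TZVP on geometries from B3LYP-D3(BJ)/def2-SVP in the gas phase, with each barrier counted from the separated molecules, wherever nothing else is named. The calculation arrives at a 13.4 kcal/mol barrier in electronic energy above the separated molecules at ωB97M-V/def2-TZVP//B3LYP-D3(BJ)/def2-SVP in the gas phase. The blind forecast of 15.0 kcal/mol for the barrier in electronic energy above the separated molecules at ωB97M-V/def2-TZVP//B3LYP-D3(BJ)/def2-SVP in the gas phase turned out 1.6 kcal/mol too high, which counts as a hit.

Zero-point energy is the vibrational energy a molecule retains even in its lowest vibrational state. Including it yields a 14.3 kcal/mol barrier in electronic energy with zero-point energy above the separated molecules at ωB97M-V/def2-TZVP//B3LYP-D3(BJ)/def2-SVP in the gas phase. Enthalpy comes next, with a 13.9 kcal/mol barrier in enthalpy above the separated molecules at ωB97M-V/def2-TZVP//B3LYP-D3(BJ)/def2-SVP in the gas phase. Free energy then presents a 27.1 kcal/mol barrier in free energy (harmonic, 1 atm) above the separated molecules at ωB97M-V/def2-TZVP//B3LYP-D3(BJ)/def2-SVP in the gas phase. The low-mode treatment brings a 28.0 kcal/mol barrier in free energy (low modes after Grimme, 1 atm) above the separated molecules at ωB97M-V/def2-TZVP//B3LYP-D3(BJ)/def2-SVP in the gas phase. A change of standard state brings a 25.2 kcal/mol barrier in free energy (harmonic, 1 M) above the separated molecules at ωB97M-V/def2-TZVP//B3LYP-D3(BJ)/def2-SVP in the gas phase. The low-mode treatment at that standard state leaves a 26.1 kcal/mol barrier in free energy (low modes after Grimme, 1 M) above the separated molecules at ωB97M-V/def2-TZVP//B3LYP-D3(BJ)/def2-SVP in the gas phase.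

The functional and basis set are the next question. Across the methods, on the geometries optimised at B3LYP-D3(BJ)/def2-SVP, the saddle point's and those of the minima on both sides, the barrier in electronic energy above the separated molecules in the gas phase comes to 8.8 kcal/mol at B3LYP-D3(BJ)/def2-SVP, 18.5 kcal/mol at B3LYP/6-31G(d), 12.5 kcal/mol at PBE0-D3(BJ)/def2-TZVP, 10.8 kcal/mol at ωB97X-D/def2-SVP and 13.4 kcal/mol at ωB97M-V/def2-TZVP. Set against the geometry's own numbers, in electronic energy in the gas phase, the change from B3LYP-D3(BJ)/def2-SVP to B3LYP/6-31G(d)//B3LYP-D3(BJ)/def2-SVP raises the barrier, counted from the separated molecules, by 9.7 kcal/mol. Likewise, in electronic energy in the gas phase, the change from B3LYP-D3(BJ)/def2-SVP to PBE0-D3(BJ)/def2-TZVP//B3LYP-D3(BJ)/def2-SVP raises the barrier, counted from the separated molecules, by 3.7 kcal/mol. In the same way, in electronic energy in the gas phase, the change from B3LYP-D3(BJ)/def2-SVP to ωB97X-D/def2-SVP//B3LYP-D3(BJ)/def2-SVP raises the barrier, counted from the separated molecules, by 2.0 kcal/mol.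

Continuum models of a solvent come last. Here, going from the gas phase to a conductor-like polarizable continuum model of acetonitrile at B3LYP-D3(BJ)/def2-SVP, in electronic energy, raises the barrier, counted from the separated molecules, by 2.8 kcal/mol. Likewise, going from the gas phase to the SMD (solvation model based on density) continuum model of acetonitrile at B3LYP-D3(BJ)/def2-SVP, in electronic energy, raises the barrier, counted from the separated molecules, by 2.7 kcal/mol. For the other solvent, going from the gas phase to a conductor-like polarizable continuum model of toluene at B3LYP-D3(BJ)/def2-SVP, in electronic energy, raises the barrier, counted from the separated molecules, by 1.5 kcal/mol. In its companion treatment, going from the gas phase to the SMD (solvation model based on density) continuum model of toluene at B3LYP-D3(BJ)/def2-SVP, in electronic energy, raises the barrier, counted from the separated molecules, by 2.2 kcal/mol.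

Where does the step lead? The path closes with a reaction energy of -30.6 kcal/mol in electronic energy between the minima at the two ends of the path at ωB97M-V/def2-TZVP//B3LYP-D3(BJ)/def2-SVP in the gas phase. The geometry's own method returns a reaction energy of -23.0 kcal/mol in electronic energy between the minima at the two ends of the path at B3LYP-D3(BJ)/def2-SVP in the gas phase. The calculation also records a reaction energy of -36.1 kcal/mol in electronic energy between the separate, relaxed molecules of the two sides at ωB97M-V/def2-TZVP//B3LYP-D3(BJ)/def2-SVP in the gas phase. The blind forecast of -28.0 kcal/mol for the reaction energy in electronic energy between the separate, relaxed molecules of the two sides at ωB97M-V/def2-TZVP//B3LYP-D3(BJ)/def2-SVP in the gas phase turned out 8.1 kcal/mol too high.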